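I look at what the forecaster saw first. The forecaster pictured a ring of four atoms with badly bent angles at the moving hydrogen and at the two carbons. It reasoned that such a ring should be costly.

Let me set the structures down for myself. One reactant is `[H]/N=[CH:7]\C`. The other is `C[C:8](N)=[O:9]`. The product is `[H]/N=[C:7](\C)[C@:8](C)(N)[OH:9]`. I read the changes off these drawings. C8-C7 forms. O9-H7 forms. C7-H7 breaks. C8-O9 drops to a single bond. That is the whole step as drawn.

Now the forecaster's case for the barrier. The forecaster reasoned that the hydrogen would have to come off an unsaturated carbon whose bond to hydrogen it thought strong. It reasoned that the oxygen lone pairs would point away from the line of approach. The forecaster argued that the amide nitrogen would share its lone pair with the carbonyl group, so that the carbonyl carbon should be a poorer target and the double bond should be harder to open. The forecaster thought the imine would offer no relief for whatever charge might build on its carbon. The forecaster concluded that the barrier should be very high, and that the amide should push it up further.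

Next, the forecaster's view of the saddle point. The forecaster assumed that the product would give up what the amide group had to offer. It inferred that the transition state should look like the product side. The forecaster expected the new carbon-carbon bond to be largely made there. It expected the hydrogen to sit closer to oxygen than to carbon, with the oxygen-hydrogen distance somewhat beyond that of an ordinary hydroxyl group.

Now I turn to the calculation.

The energies are electronic energies at B3LYP-D3/TZVP in the gas phase, each side as the set optimised it, each molecule on its own: the energies and the saddle point come from the RGD1 data set, which assigned the saddle point to this reaction with a trained classifier and reports no path followed from it at a DFT level. Ours are the bond orders (Wiberg, IAO basis) and the IAO charges, at B3LYP-D3(BJ)/def2-SVP on the set's geometries.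

I take the geometry of the four-membered ring of reacting atoms before any energy. The carbon-carbon contact comes up as C8-C7 at 2.66 Å at the transition state. On this distance, the forecast of 2.10 Å for C8-C7 is 0.56 Å shorter than the calculated value. I go on to the hydrogen and the oxygen. The optimised saddle point has O9-H7 at 1.01 Å. The forecast of 1.30 Å for O9-H7 is 0.29 Å longer than the calculated value. The bond that breaks completes the ring, with C7-H7 at 1.95 Å.

How far has each bond come? I check the bond orders, one bond at a time. For the carbon-carbon bond, C8-C7 has made 17% of its change in bond order. For the hydroxyl bond, O9-H7 has made 81% of its change in bond order. For the bond to the imine carbon, C7-H7 has made 82% of its change in bond order. Setting the two forming bonds side by side, the bond order of O9-H7 at the transition state, 0.65, is larger than that of C8-C7, 0.16. Over all of them, the three forming and breaking bonds have made 60% of their change in bond order on average at the transition state. Where that places the saddle point: the blind forecast that the transition state would be late holds: the transition state is late.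

Now the energies. I take the two sides before the top. Between reactants and product the calculation finds a reaction energy of 4.0 kcal/mol. For the way back there is a 66.5 kcal/mol reverse barrier above the product. The forward climb comes out as a barrier of 70.5 kcal/mol above the separate reactants. As for that height, the blind forecast of 62.0 kcal/mol for the barrier lies 8.5 kcal/mol under the calculated value.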